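I start where the forecaster started. The forecaster thought first of cost. I write down what it had in front of it: `C[C:8]1=[N:3]N[C:4](=O)[NH:9]C1>>C[C@:8]1([N:3]2N[C:4]2=O)C[NH:9]1`.

I read the drawing myself. The reactant `C[C:8]1=[N:3]N[C:4](=O)[NH:9]C1` is a ring of six atoms. C8 carries a methyl group and is drawn with a double bond to N3. C4 is the carbonyl carbon. It sits between N9 and the nitrogen next to N3. The product `C[C@:8]1([N:3]2N[C:4]2=O)C[NH:9]1` has two rings of three atoms each. One holds C8 and N9. The other holds N3 and C4. The bond C8-N3 joins them.

Which bonds must change? N9-C4 breaks. C4-N3 forms. N9-C8 forms. C8-N3 drops to a single bond. I commit to that list and move on.

Now the forecaster's reasoning. The forecaster reasoned that the urea fragment would give up its delocalization. It reasoned that building two small rings would be costly. The forecaster judged that C8 would give up its double bond and end as a saturated centre with four substituents. The methyl group was expected to help only mildly with positive character developing at C8. The forecaster held that the carbonyl oxygen would keep C4 open to attack by N3. It thought the contortion needed to bring C4 onto N3 while N9 reaches C8 would be severe. The barrier was therefore expected to be very high.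

Next its view of the saddle point. The forecaster concluded that the product should lie high above the reactant. The transition state should then look like the product and come late. The forecaster pictured N9-C4 as already long there. It pictured C4-N3 as clearly engaged, though it expected that bond to be short of its final value.

I turn to the calculation. Geometry comes before energy. The reacting atoms form a ring of four atoms at the saddle point. The calculation gives N9-C8 at 1.52 Å and C4-N3 at 1.75 Å and N9-C4 at 1.71 Å at the transition state. For reference I note the end points, N9-C4 measuring 1.37 Å at the reactant end of the path and C4-N3 measuring 1.38 Å at the product end of the path.

How far have the bonds changed? I need a convention here: by bond order is meant the Wiberg bond order in the IAO basis, by charge the IAO charge, at B3LYP-D3(BJ)/def2-SVP. The calculation gives a bond order of 0.79 for N9-C8 at the transition state, a bond order of 0.48 for C4-N3 and a bond order of 0.59 for N9-C4. In terms of progress, N9-C8 has covered 81% of the way to its product bond order. Next to that, C4-N3 has covered 46% of the way to its product bond order, and N9-C4 has covered 49% of the way to its product bond order. Over all of them, the three forming and breaking bonds have made 59% of their change in bond order on average. As for the shape of the route, the path runs in one stage.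

What moves in the imaginary mode? The calculation finds a single imaginary frequency of 480i cm-1. Within it, of the stretching of the three forming and breaking bonds in the imaginary mode, C4-N3 makes up 60%.

I look at the charges too. On N3 the calculation gives a charge of -0.19 e on N3 at the reactant end of the path and a charge of -0.42 e on N3 at the transition state. On C8 it gives a charge of 0.12 e on C8 at the reactant end of the path and a charge of 0.25 e on C8 at the transition state.

Now the energies. A convention again: energies are given in electronic energy at ωB97M-V/def2-TZVP//B3LYP-D3(BJ)/def2-SVP in the gas phase, unless something else is named, and a barrier is counted from the minimum at the reactant end of the path. The calculation gives a reaction energy of 69.4 kcal/mol in electronic energy between the minima at the two ends of the path at ωB97M-V/def2-TZVP//B3LYP-D3(BJ)/def2-SVP in the gas phase. For the climb it gives a barrier of 99.8 kcal/mol in electronic energy above the minimum at the reactant end of the path at ωB97M-V/def2-TZVP//B3LYP-D3(BJ)/def2-SVP in the gas phase.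

I go through the verdicts one at a time. On the height: the blind forecast of 80.0 kcal/mol for the barrier in electronic energy above the minimum at the reactant end of the path at ωB97M-V/def2-TZVP//B3LYP-D3(BJ)/def2-SVP in the gas phase came out 19.8 kcal/mol too low. On the place of the saddle point along the path: the blind forecast that the transition state would be late does not hold: this is a central transition state. On the bond that closes the ring at N3: the blind forecast of 1.85 Å for C4-N3 at the transition state came out 0.10 Å too long, which counts as a hit. On the bond that opens: the forecast of 2.05 Å for N9-C4 came out 0.34 Å too long.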